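`CC[N:4]=[N+:5]=[N-:6].COC(=O)CC[C:7]#[CH:2]>>CC[n:4]1[n:5][n:6][cH:2][c:7]1CCC(=O)OC`

`CC[N:4]=[N+:5]=[N-:6].COC(=O)OC[C:7]#[CH:2]>>CC[n:4]1[n:5][n:6][cH:2][c:7]1COC(=O)OC`

The two reactions shown share their class: either one, taken from left to right as drawn, is a 1,3-dipolar cycloaddition of an azide to an alkyne.

One group is changed between the two structures: the (methoxycarbonyl)methyl member, drawn first, carries a (methoxycarbonyl)methyl group where the methoxycarbonyloxy member, drawn second, carries a methoxycarbonyloxy group. On the left-hand side of each reaction stand two molecules: ethyl azide, its ethyl group on N4 of the chain N4, N5, N6, and a terminal alkyne with its triple bond between C7 and C2, hydrogen on C2 and a methylene carbon on C7. On the right-hand side stands one molecule, with a five-membered ring of N4, N5, N6, C2 and C7. The right-hand side has two bonds that the left-hand side has not: N4-C7 forms and N6-C2 forms, and these close the ring. Gone are the triple bond between C7 and C2 and the open azide chain with its formal charges on N5 and N6. The changed group stands on the methylene carbon, and that carbon stands on C7 on both sides of each reaction. The group therefore sits further off from the atoms whose bonds change, separated from C7 by that methylene carbon; on the right-hand side C7 is the ring atom bonded to N4.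

What is compared throughout is the electronic reaction energy at B3LYP-D3(BJ)/def2-SVP; the structures of reactants and products were optimised once, in the gas phase, and both media use them; lower means further towards the negative; at 1.0 kcal/mol or less apart, two reaction energies are too close to call; one definition serves both members: right-hand side less left-hand side, taken between the separate, relaxed molecules of the two sides. In the gas phase the (methoxycarbonyl)methyl member shows a reaction energy of -77.2 kcal/mol, the methoxycarbonyloxy member one of -79.4 kcal/mol; the two differ by 2.2 kcal/mol, with the methoxycarbonyloxy member the lower. The (methoxycarbonyl)methyl member has a reaction energy of -77.8 kcal/mol in a conductor-like polarizable continuum model of toluene, the methoxycarbonyloxy member one of -79.7 kcal/mol: the methoxycarbonyloxy member is lower in reaction energy by 1.9 kcal/mol. The methoxycarbonyloxy member's reaction energy less the (methoxycarbonyl)methyl member's equals the energy of an exchange on paper, in which the methoxycarbonyloxy member's reaction runs forwards and the (methoxycarbonyl)methyl member's backwards. On going from the gas phase to the conductor-like model of toluene the reaction energy of the (methoxycarbonyl)methyl member shifts by -0.6 kcal/mol, the one of the methoxycarbonyloxy member by -0.3 kcal/mol: the difference goes from -2.2 kcal/mol to -1.9 kcal/mol, a change of 0.3 kcal/mol. The count for this class covers 420 pairs built from 327 reactions: a reaction energy shifts by 0.6 kcal/mol in the median, a difference by 0.2 kcal/mol (sizes only); eight in ten differences change by 0.6 kcal/mol at most; for the 264 pairs that can be ranked in the gas phase, the ranking in the conductor-like model of toluene is the same in 237, reversed in none and too close to call in 27; this pair was itself counted. For a pair of the class that was not counted, estimate the difference in the conductor-like model of toluene by the one in the gas phase; eight times out of ten the two lie within 0.6 kcal/mol; of the 264 ranked pairs the ranking survives in 237; one reaction energy alone shifts by 0.6 kcal/mol in the median, at least double the 0.2 kcal/mol of a difference; the counts compare one setting with the other and give no verdict on the continuum model. The rule, applied to this pair, misses by 0.3 kcal/mol, within the 0.6 kcal/mol allowed; and the methoxycarbonyloxy member keeps the lower reaction energy from the gas phase to the conductor-like model of toluene.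

How often such an estimate holds was counted on some computed cases of the class; for further cases it may hold less often.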